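Put yourself in the seat of somebody who sees only the drawn structures. The forecaster thought at once of a ring opening in which a hydrogen is handed over through a cycle of atoms. Here is the reactant, `N[NH:8][N:1]1N[CH:2]1[CH:3]=[O:4]`, and here is what it becomes, `N/[N:8]=[N:1]/N/[CH:2]=[CH:3]\[OH:4]`.

What can you read off the drawing yourself? N1 and C2 sit in a three-membered ring with one further nitrogen. C2 carries the aldehyde group, C3 and O4. N1 carries N8, and N8 carries H8. Going to the product, C2-N1 breaks, N8-H8 breaks, and O4-H8 forms. N1-N8 rises to a double bond, C3-C2 rises to a double bond, and C3-O4 drops to a single bond. Count H8, N8, N1, C2, C3 and O4 and you have the six atoms that make up the ring at the transition state.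

Now the reasoning toward the barrier. The forecaster reasoned that opening the small ring would make the cleavage cheap and would pull the reaction toward the product. It thought that the conjugated nitrogen chain and the enol of the product should help as well. Against this, the forecaster argued that passing a hydrogen from nitrogen to oxygen in such a cycle would always carry a cost, and that shifting electrons across two nitrogens should be harder than across carbons. Weighing the two sides, the forecaster concluded that the barrier should be a middling one.

And the geometry? The forecaster pictured H8 roughly midway between N8 and O4, with both of its bonds expected to be stretched beyond ordinary lengths. It reasoned that the pull toward the product would keep the saddle point from looking product-like, so it expected a balanced, central transition state.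

Turn now to the calculation, and start with the hydrogen. In the reactant minimum you find N8-H8 at 1.03 Å at the reactant end of the path. The optimised saddle point has N8-H8 at 1.06 Å at the transition state. On that length, the forecast of 1.25 Å for N8-H8 was 0.19 Å too long. Where is the oxygen meanwhile? The same structure shows O4-H8 at 1.68 Å, against O4-H8 at 0.98 Å at the product end of the path. The blind forecast of 1.30 Å for O4-H8 at the transition state was 0.38 Å too short.

What about the ring bond? The path starts with C2-N1 at 1.54 Å at the reactant end of the path and reaches C2-N1 at 1.94 Å at the transition state. The saddle point carries a single imaginary frequency of 127i cm-1. Which bonds move in that mode? Of the stretching of the three forming and breaking bonds in the imaginary mode, C2-N1 makes up 56%, and of the stretching of the three forming and breaking bonds in the imaginary mode, N8-H8 makes up 1%.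

How high is the climb? A word on conventions before the answer: what follows is electronic energy at ωB97M-V/def2-TZVP on geometries from B3LYP-D3(BJ)/def2-SVP in the gas phase wherever nothing else is named, with each barrier counted from the minimum at the reactant end of the path. The computed path has a 7.9 kcal/mol barrier in electronic energy above the minimum at the reactant end of the path at ωB97M-V/def2-TZVP//B3LYP-D3(BJ)/def2-SVP in the gas phase. Set against this number, the blind forecast of 30.0 kcal/mol for the barrier in electronic energy above the minimum at the reactant end of the path at ωB97M-V/def2-TZVP//B3LYP-D3(BJ)/def2-SVP in the gas phase was 22.1 kcal/mol too high. Beyond the saddle point the path ends with a -30.2 kcal/mol reaction energy in electronic energy between the minima at the two ends of the path at ωB97M-V/def2-TZVP//B3LYP-D3(BJ)/def2-SVP in the gas phase.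

How far has each bond come at the top? One definition is needed: by bond order is meant the Wiberg bond order in the IAO basis, by charge the IAO charge, at B3LYP-D3(BJ)/def2-SVP. For the ring bond, C2-N1 has made 50% of its change in bond order at the transition state. For the two bonds of the hydrogen, N8-H8 has made 10% of its change in bond order, and O4-H8 has made 10% of its change in bond order. On average the three forming and breaking bonds stand at 23% of their change in bond order. As to where the saddle point lies along the path, the blind forecast that the transition state would be central does not hold: the transition state is early.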